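Exam question: what barrier does the step `c1[nH]nn[c:1]1[C:7]#[N:6]>>c1[nH]nn[c:1]1[N+:6]#[C-:7]` have in two kinds of calculation on one set of geometries, and what does its class say for a next step? What changes in this step is this: a carbon-nitrogen bond forms and a carbon-carbon bond breaks; the class of this step holds steps that start from one molecule, taken from two public data sets and computed anew, that share one pattern of such changes with it. For the class it counts which bonds change and which of them share an atom, nothing else in the molecule; no member has more than 10 non-hydrogen atoms. N6-C1 has to be made and C7-C1 has to be broken. The reactant is a triazole: a five-membered ring of two carbons and three adjacent nitrogens, and it has no formal charges. One ring nitrogen carries a hydrogen and is bonded to the ring carbon that also carries a hydrogen. The other ring carbon is C1, whose ring neighbours are that carbon and a nitrogen with no hydrogen on it. C1 bears a cyano group, in which C7 is bonded to C1 and joined by a triple bond to N6, the terminal atom. Reactant and product are isomers. What is new in the product is an isocyano group on C1: the new bond N6-C1 ties the ring to nitrogen, N6 bears a formal positive charge, and C7, bonded to N6 alone, is the terminal atom with a formal negative charge. At the saddle point the reacting atoms C1, C7 and N6 form a ring of three atoms. On geometries from B3LYP-D3(BJ)/def2-SVP throughout: electronic energies in the gas phase, with barriers from the minimum at the reactant end of the path. The barrier of this step: 62.0 kcal/mol at B3LYP-D3(BJ)/def2-SVP; 58.0 kcal/mol at ωB97M-V/def2-TZVP; the move, -4.0 kcal/mol. That move has a median of -1.9 kcal/mol in its class (297 steps computed alike) and runs from -5.2 kcal/mol to +5.7 kcal/mol in eight of ten: this step lies inside that span. A median move of -1.9 kcal/mol is less than the scatter around it: the allowance counts for more than the median; for a next step of this class computed alike, add the class's median to its barrier at B3LYP-D3(BJ)/def2-SVP and allow 7.6 kcal/mol either way for the barrier at ωB97M-V/def2-TZVP: the sum lay that near in eight of ten or more of the steps counted. Taken as it is, this step's barrier at B3LYP-D3(BJ)/def2-SVP misses the one at ωB97M-V/def2-TZVP by 4.0 kcal/mol; the sum with the median, 60.1 kcal/mol, is 2.1 kcal/mol off, within the allowance. This step belongs to the 297 steps counted.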